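Both members are amine oxides, and both undergo the same change: `C[N+:3](C(O)O)([O-:5])[CH3:7]>>C[N:3](C(O)O)[O:5][CH3:7]` for the dihydroxymethyl member and `C[N+:3](O)([O-:5])[CH3:7]>>C[N:3](O)[O:5][CH3:7]` for the hydroxy member. As drawn, N3 in each reactant carries a formal positive charge and four substituents: the oxide oxygen O5 with its formal negative charge, the methyl carbon C7, a second methyl group that keeps its place, and the group that varies. In the product the formal charges are gone. C7-N3 breaks and C7-O5 forms, while N3 and O5 are bonded to each other on both sides of the equation. The varied group therefore sits directly on an atom that gives up a bond. In `C[N+:3]([CH3:7])([O-:5])C(O)O` it is attached to N3 through a carbon that bears two hydroxyl groups; in `C[N+:3]([CH3:7])([O-:5])O` a hydroxyl oxygen is itself bonded to N3.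

From the structures alone, the forecaster reasoned that an oxygen placed directly on the nitrogen would pull electron density away from it. It reasoned that this pull should weaken the bond to the departing methyl group and should leave the nitrogen readier to take back the electron pair. The forecaster argued that two oxygens on one nitrogen would stabilise the product of the hydroxy member, and that the transition state should share in this. For the dihydroxymethyl group the forecaster expected a weaker pull, being one carbon removed. It thought that one of the hydroxyls could hold on to the oxide oxygen in the reactant, which would stabilise the reactant and would make that oxygen a poorer nucleophile. The forecaster therefore expected the hydroxy member to have the lower barrier.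

For the energies that follow, the level is B3LYP-D3/TZVP in the gas phase and the energies are given in electronic energy, unless something else is named; a barrier is counted from the reactant as the data set optimised it on its own. The energies are the RGD1 data set's own, at B3LYP-D3/TZVP; the set assigned each saddle point to its reaction with a trained classifier and reports no path followed from any of them at a DFT level; bond orders and charges are ours, at B3LYP-D3(BJ)/def2-SVP on the data set's geometries. On the two barriers: the blind forecast that the hydroxy member would have the lower barrier holds: the barrier in electronic energy at B3LYP-D3/TZVP in the gas phase (above the reactant as the data set optimised it on its own) for the dihydroxymethyl member, 72.2 kcal/mol, is higher than that for the hydroxy member, 66.5 kcal/mol. Set side by side, the barrier in electronic energy at B3LYP-D3/TZVP in the gas phase (above the reactant as the data set optimised it on its own) of the hydroxy member lies 5.7 kcal/mol below that of the dihydroxymethyl member. The blind forecast of 3.0 kcal/mol for the gap by which the hydroxy member would lie below the other, both barriers taken in electronic energy at B3LYP-D3/TZVP in the gas phase (above the reactant as the data set optimised it on its own), came out 2.7 kcal/mol too small.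

The varied group stands on N3. The bond to ask about next is C7-N3, which breaks. In the optimised saddle points, C7-N3 at the transition state of the dihydroxymethyl member, 1.80 Å, is shorter than that bond at the transition state of the hydroxy member, 1.84 Å. For how far the bonds have changed, bond orders are Wiberg bond orders in the IAO basis, at B3LYP-D3(BJ)/def2-SVP on the data set's geometries. Across the remaining quantities, the two members are about the same in the C7-O5 distance, the share of its change in bond order that C7-O5 has made and the share of its change in bond order that C7-N3 has made, all at the transition state. As to position, the transition state is central in both members. What remains is the product side of each step: the reaction energy in electronic energy at B3LYP-D3/TZVP in the gas phase (between the molecules of the two sides, each as the data set optimised it on its own) for the dihydroxymethyl member, -2.7 kcal/mol, and that for the hydroxy member, -2.7 kcal/mol, are about the same.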